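Two bonds have to break in `CCC(=O)[C:4]1=[CH:6][C@H:3](c2ccccc2)[N:7]=[N:5][CH2:2]1>>CCC(=O)[C:4](/[CH:6]=[CH:3]\c1ccccc1)=[CH2:2].[N:7]#[N:5]`, C3-N7 and C2-N5, and the drawing makes no bond between atoms that are unjoined in the reactant. The step drawn here, read from left to right, is a retro-Diels-Alder loss of dinitrogen from a 3,6-dihydropyridazine to a diene. The reactant `CCC(=O)[C:4]1=[CH:6][C@H:3](c2ccccc2)[N:7]=[N:5][CH2:2]1` is a six-membered ring of C2, N5, N7, C3, C6 and C4, in which the adjacent atoms N5 and N7 share a double bond and C6 and C4 share another. C2 is a methylene carbon that links N5 to C4. C3 carries one hydrogen, a phenyl group and N7, and it is drawn as a stereocentre. C6 carries one hydrogen and joins C3 to C4. C4 bears a propanoyl group, the ketone carbonyl of which is attached directly to the ring. When C3-N7 and C2-N5 break, N5 and N7 leave the ring as `[N:7]#[N:5]`, and N5-N7 rises to a triple bond. In the carbon skeleton, C6-C4 drops to a single bond, while C3-C6 and C4-C2 each rise to a double bond. The ring is now open, and the diene `[CH2:2]=[C:4](/[CH:6]=[CH:3]\c1ccccc1)C(=O)CC` has the chain C2, C4, C6, C3. C2 is its terminal methylene group, and C3 is its phenyl-bearing end. C3 is no longer a stereocentre, and the drawing places the phenyl group and C4 cis across C3-C6. The level is B3LYP-D3(BJ)/def2-SVP throughout, and the kind of energy is electronic; the zero of every barrier is the reactant at its lowest located minimum; the geometries are those optimised in the gas phase, and a solvent model enters by single-point energies on them. This step's barrier is 8.0 kcal/mol in the gas phase and 10.0 kcal/mol in a conductor-like polarizable continuum model of acetonitrile: a change of +2.0 kcal/mol. Across the 345 steps counted in this class, the median shift of the barrier is +1.9 kcal/mol; eight of ten lie between +0.8 kcal/mol and +2.3 kcal/mol; this step belongs to those counted and lies within that span. With a further step of the class in view, the barrier in the conductor-like model of acetonitrile is estimated as the one in the gas phase plus 1.9 kcal/mol; that estimate has a margin of 1.1 kcal/mol, the farthest that the span runs from its median; the margin speaks of the shift alone and leaves open whether the continuum model is right; more than half of the median shift is margin here (1.1 kcal/mol of 1.9 kcal/mol): the direction carries to a further step, the size much less so. Carried out on this step, the rule gives 8.0 kcal/mol plus 1.9 kcal/mol, that is 9.9 kcal/mol, and the calculation in the conductor-like model of acetonitrile has 10.0 kcal/mol; the two lie 0.1 kcal/mol apart, inside the margin; had nothing been added, 2.0 kcal/mol would lie between the two.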